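On seeing `C/[C:1](N)=[CH:9]/[CH:3]=[C:5](/N)O` drawn beside `C[C:1]1(N)[CH:9]=[CH:3][C:5]1(N)O`, the forecaster thought of a ring closure of an open chain of four carbon atoms. The drawn structures carry that reading without any calculation. C1 bears a methyl group and an amino group, C5 bears an amino group and a hydroxyl group, and C9 and C3 lie between them, each with one hydrogen. In the product a new bond C5-C1 forms and closes a ring of four atoms. C5-C3 drops to a single bond, C1-C9 drops to a single bond, and C3-C9 rises to a double bond. No bond of the chain breaks.

The forecaster reasoned that trading an open conjugated chain for a small ring should cost energy. It reasoned that a step of this kind would place its transition state late on the path, so the ends of the chain were expected to stand close to one another at the saddle point. On the barrier, the forecaster argued in two directions. The lone pairs of the groups on C1 and C5 were expected to steady the cyclic transition state and to take something off the barrier. Against this, the forecaster thought that two neighbouring saturated ring carbons, each with a heteroatom, and the loss of conjugation to nitrogen and oxygen would push the barrier back up. Its committed guesses were a height for the barrier, a length for the forming bond at the saddle point, and a late position on the path.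

The geometry comes before the energies. According to the calculation, the path runs in one stage, and the saddle point has a single imaginary frequency of 473i cm-1. The calculation gives a C5-C1 distance of 2.24 Å at the transition state, to be set beside a C5-C1 distance of 1.63 Å at the product end of the path. A convention is needed for the electronic quantities: charges are IAO charges and bond orders are Wiberg bond orders in the IAO basis, at B3LYP-D3(BJ)/def2-SVP. The calculation finds C5-C1 with a bond order of 0.39 at the transition state, and C5-C1 stands at 40% of its change in bond order. Along the chain it finds C5-C3 with a bond order of 1.16, C3-C9 with a bond order of 1.62 and C1-C9 with a bond order of 1.27. The charges at the two ends of the new bond can be followed along the path. For C5 the calculation gives a charge of 0.36 e on C5 at the reactant end of the path and a charge of 0.35 e on C5 at the transition state. For C1 it gives a charge of 0.01 e on C1 at the reactant end of the path and a charge of 0.01 e on C1 at the transition state.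

The question of height remains, and it also needs a convention: barriers are counted from the minimum at the reactant end of the path; unless something else is named they are given in electronic energy, in the gas phase, at ωB97M-V/def2-TZVP//B3LYP-D3(BJ)/def2-SVP. The calculation gives a barrier of 56.7 kcal/mol in electronic energy above the minimum at the reactant end of the path at ωB97M-V/def2-TZVP//B3LYP-D3(BJ)/def2-SVP in the gas phase. For the step from end to end it gives a reaction energy of 23.0 kcal/mol in electronic energy between the minima at the two ends of the path at ωB97M-V/def2-TZVP//B3LYP-D3(BJ)/def2-SVP in the gas phase.

The three committed items can now be taken in turn. On the length of the new bond: the blind forecast of 2.12 Å for C5-C1 at the transition state came out 0.12 Å too short, which counts as a hit. On the place of the saddle point along the path: the blind forecast that the transition state would be late does not hold: the saddle point is central. On the height of the barrier: the blind forecast of 42.0 kcal/mol for the barrier in electronic energy above the minimum at the reactant end of the path at ωB97M-V/def2-TZVP//B3LYP-D3(BJ)/def2-SVP in the gas phase came out 14.7 kcal/mol too low.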